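`CC/[N:7]=[C:3](\c1ccncc1)[N:2](C)[C:8](C)=O`

Student: How high is the barrier when this acetyl group moves from one nitrogen to the other, and which number should I call the barrier?

Tutor: Start with the groups on the reacting atoms. In the reactant, N2 carries a methyl group and the acetyl group, whose carbonyl carbon is C8, while N7 carries an ethyl group. Between them stands C3, which bears a pyridine ring and is joined to N2 by a single bond and to N7 by a double bond. Here is the step as drawn: `CC/[N:7]=[C:3](\c1ccncc1)[N:2](C)[C:8](C)=O>>CC[N:7](/[C:3](c1ccncc1)=[N:2]/C)[C:8](C)=O`. As drawn, from left to right, this step is a 1,3-shift of an acyl group between the two nitrogens of an amidine. C8-N7 forms and C8-N2 breaks; N2-C3 rises to a double bond and C3-N7 drops to a single bond.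

What might one expect from the structures alone? The forecaster pictured the lone pair on N7 attacking C8. The forecaster reasoned that the conjugation between N2 and the carbonyl would be largely sacrificed before the new conjugation to N7 could be established. It reasoned that the nitrogen lone pairs would be reasonably nucleophilic. The forecaster argued that the energy balance would depend on the alkyl group beside the acetyl. It expected the ethyl neighbour to leave the product marginally less stable than the reactant.

Before any number, we need to agree on what is being counted. The level is ωB97M-V/def2-TZVP//B3LYP-D3(BJ)/def2-SVP in the gas phase and the energies are given in electronic energy, unless something else is named; a barrier is counted from the reactant at its lowest located minimum. The calculation finds a 32.0 kcal/mol barrier in electronic energy above the reactant at its lowest located minimum at ωB97M-V/def2-TZVP//B3LYP-D3(BJ)/def2-SVP in the gas phase. The blind forecast of 28.0 kcal/mol for the barrier in electronic energy above the reactant at its lowest located minimum at ωB97M-V/def2-TZVP//B3LYP-D3(BJ)/def2-SVP in the gas phase came out 4.0 kcal/mol too low.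

Now hold the structures still and change the method. The barrier in electronic energy above the reactant at its lowest located minimum in the gas phase, always with the saddle point and the minima on both sides as optimised at B3LYP-D3(BJ)/def2-SVP, comes to 30.6 kcal/mol at B3LYP-D3(BJ)/def2-SVP, 31.0 kcal/mol at B3LYP-D3(BJ)/6-31G(d), 33.8 kcal/mol at M06-2X/6-31G(d), 28.8 kcal/mol at PBE0-D3(BJ)/def2-SVP and 32.0 kcal/mol at ωB97M-V/def2-TZVP. Each of these can be read against the level that supplied the geometries. Start with the basis set. Going from B3LYP-D3(BJ)/def2-SVP to B3LYP-D3(BJ)/6-31G(d)//B3LYP-D3(BJ)/def2-SVP, in electronic energy in the gas phase, moves the barrier, counted from the reactant at its lowest located minimum, by 0.4 kcal/mol, which counts as about the same. Next comes a change of functional. Going from B3LYP-D3(BJ)/def2-SVP to M06-2X/6-31G(d)//B3LYP-D3(BJ)/def2-SVP, in electronic energy in the gas phase, raises the barrier, counted from the reactant at its lowest located minimum, by 3.2 kcal/mol. One more functional remains. Going from B3LYP-D3(BJ)/def2-SVP to PBE0-D3(BJ)/def2-SVP//B3LYP-D3(BJ)/def2-SVP, in electronic energy in the gas phase, lowers the barrier, counted from the reactant at its lowest located minimum, by 1.8 kcal/mol.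

And where does the step lead? The path ends with a -6.0 kcal/mol reaction energy in electronic energy between the minima at the two ends of the path at ωB97M-V/def2-TZVP//B3LYP-D3(BJ)/def2-SVP in the gas phase. The geometry's own level has a -6.8 kcal/mol reaction energy in electronic energy between the minima at the two ends of the path at B3LYP-D3(BJ)/def2-SVP in the gas phase. The two separate molecules show a -0.6 kcal/mol reaction energy in electronic energy between the separate, relaxed molecules of the two sides at ωB97M-V/def2-TZVP//B3LYP-D3(BJ)/def2-SVP in the gas phase. The blind forecast of 1.0 kcal/mol for the reaction energy in electronic energy between the separate, relaxed molecules of the two sides at ωB97M-V/def2-TZVP//B3LYP-D3(BJ)/def2-SVP in the gas phase came out 1.6 kcal/mol too high, which counts as a hit.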